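The forecaster had the drawn structures and the list of changing bonds to go on, and every computed number stayed hidden from it. The step on the page is `C/[CH:7]=[CH:5]/c1ccccc1Cl.C[C:6](=[O:8])[O:4][OH:9]>>C[C@H:7]1[C@H:5](c2ccccc2Cl)[O:9]1.C[C:6]([OH:8])=[O:4]`. As drawn, from left to right, this step is an epoxidation of an alkene by a peracid (the Prilezhaev reaction). Partner A is `C/[CH:7]=[CH:5]/c1ccccc1Cl`, which bears C5 and C7, and partner B is `C[C:6](=[O:8])[O:4][OH:9]`, which bears H9, O4, C6, O8 and O9.

On partner A, C5 and C7 share the double bond; C5 carries the ring with its ortho chlorine and C7 carries a methyl group. On partner B, C6 carries a methyl group and the carbonyl oxygen O8, and the chain runs on from C6 through O4 to O9, which bears H9. Reading across the arrow, O9 ends up bonded to both C5 and C7, and the O9-O4 bond breaks. H9 moves over from O9 to O8, so the O9-H9 bond breaks and H9-O8 forms. The drawn product holds a three-membered ring with one oxygen in it.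

From these structures the forecaster reasoned that C5 should tolerate positive charge with help from its aryl ring. It expected C5-O9 to be the longer of the two new bonds at the transition state. The forecaster reasoned that joining two molecules should cost translational and rotational entropy, and that this penalty should stand on top of the electronic barrier. The forecaster concluded that the transition state should be early. It expected both carbon-oxygen bonds to be still long at that point, and O9-O4 should be stretched only in part. H9 should still sit close to O9 on its way to O8.

Now to the calculation. Here the level is ωB97M-V/def2-TZVP//B3LYP-D3(BJ)/def2-SVP in the gas phase, energies are told in free energy (low modes after Grimme, 1 M) and a barrier is measured from the separated molecules, save where something else is named. Bond orders are Wiberg bond orders in the IAO basis and charges are IAO charges, at B3LYP-D3(BJ)/def2-SVP. The saddle point carries a single imaginary frequency of 443i cm-1, and the path runs in one stage. Across the whole step, from the left of the drawing to the right, the calculation gives a reaction energy of -49.8 kcal/mol at ωB97M-V/def2-TZVP//B3LYP-D3(BJ)/def2-SVP in the gas phase, in free energy (low modes after Grimme, 1 M), between the separate, relaxed molecules of the two sides.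

For the climb, start with the raw electronic figure: the two partners face a barrier of 10.5 kcal/mol at B3LYP-D3(BJ)/def2-SVP in the gas phase, in electronic energy, above the separated molecules. Two distortion costs and one interaction term sit inside that figure. The 2.4 kcal/mol of electronic energy to distort partner A, the 25.4 kcal/mol of electronic energy to distort partner B and the electronic interaction energy of -17.3 kcal/mol between them add up to the barrier of 10.5 kcal/mol in electronic energy above the separated molecules at B3LYP-D3(BJ)/def2-SVP in the gas phase. Seen partner by partner, the electronic distortion energy of partner A at B3LYP-D3(BJ)/def2-SVP in the gas phase, 2.4 kcal/mol, is smaller than that of partner B, 25.4 kcal/mol. The free-energy figure comes next: the step stands at a barrier of 33.7 kcal/mol at ωB97M-V/def2-TZVP//B3LYP-D3(BJ)/def2-SVP in the gas phase, in free energy (low modes after Grimme, 1 M), above the separated molecules. The blind forecast of 25.0 kcal/mol for the barrier in free energy (low modes after Grimme, 1 M) above the separated molecules at ωB97M-V/def2-TZVP//B3LYP-D3(BJ)/def2-SVP in the gas phase came out 8.7 kcal/mol too low.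

Now the bonds at the saddle point. The one to look at here joins O9 to the carbon bearing the aryl ring. The path ends with C5-O9 at 1.43 Å at the product end of the path, and the optimised saddle structure has C5-O9 at 2.27 Å at the transition state. The forecast of 2.20 Å for C5-O9 came out 0.07 Å too short, which counts as a hit.

H9 is the atom to watch next. The optimised structure has H9-O8 at 1.67 Å. Partner B starts with O9-H9 at 0.99 Å at the reactant end of the path, and the saddle structure has O9-H9 at 1.00 Å at the transition state. The forecast of 1.02 Å for O9-H9 came out 0.02 Å too long, which counts as a hit.

The link between the two oxygens starts as O9-O4 at 1.43 Å at the reactant end of the path and stands as O9-O4 at 1.82 Å at the transition state. Charge moves between the partners as well. Partner A has given up 0.32 e of charge at the transition state, and partner B has taken up 0.32 e of charge at the transition state. On the orbital side, the gap from the HOMO of partner A to the LUMO of partner B at B3LYP-D3(BJ)/def2-SVP, 5.8 eV, is smaller than the gap from the HOMO of partner B to the LUMO of partner A at B3LYP-D3(BJ)/def2-SVP, 6.6 eV.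

How far has each bond come at the saddle point? O9-O4 has covered 46% of the way to its product bond order at the transition state. For the two new bonds to carbon, C7-O9 has covered 38% of the way to its product bond order, and C5-O9 has covered 23% of the way to its product bond order. At the proton, H9-O8 has covered 12% of the way to its product bond order, and O9-H9 has covered 8% of the way to its product bond order. The several forming and breaking bonds have made 25% of their change in bond order on average. As for the look of the saddle point, the blind forecast that the transition state would be early holds: the saddle point is early.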